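`[NH2+]=[C-:9][N:8]=[O:2].C[CH:5]=[CH2:3]`

Let us draw the ring on the board. Five atoms take part: C9, N8 and O2 come from one molecule, C5 and C3 from the other. Going round, we pass C9, N8, O2, C3, C5 and return to C9. The three-atom partner is `[NH2+]=[C-:9][N:8]=[O:2]`, with a formal negative charge on C9 and a formal positive charge on the outer nitrogen attached to it. The two-atom partner is `C[CH:5]=[CH2:3]`, where C5 carries the methyl group and C3 is the methylene end. The product is `C[CH:5]1[C:9](N)=[N:8][O:2][CH2:3]1`, a five-membered ring in which C9 keeps its amino group and C5 keeps its methyl group.

Now the bonds. C5-C9 forms, and C3-O2 forms; these two close the ring. C5-C3 drops to a single bond. O2-N8 drops to a single bond as well, as does the bond from C9 to the outer nitrogen, while C9-N8 rises to a double bond. That is what the drawings tell us, and everything else is open.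

So we write our questions beside the ring. Where on the path does the transition state lie? How high is it? Do the bond changes come in one sweep or in separate episodes? And where do the two new bonds stand at the two ends of the stretch in which the bonds change?

Two conventions go up in the corner of the board. For the bonds, by bond order is meant the Wiberg bond order in the IAO basis, by charge the IAO charge. For the energies, unless something else is named, an energy here is an electronic energy at B3LYP-D3(BJ)/def2-SVP in the gas phase, and a barrier is counted from the complex of the two partners.

We start at the reactant end and look at the two gaps across the ring, carbon to carbon on one side and carbon to oxygen on the other. The calculation gives us a point there: 2% into the stretch of the path in which the bonds change, the electronic energy at B3LYP-D3(BJ)/def2-SVP in the gas phase stands at 7.6 kcal/mol above the complex of the two partners; C5-C9 is 2.67 Å long (bond order 0.05), C3-O2 is 2.62 Å long (0.06).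

Next we want the top of the path. For its place, the calculation finds that the transition state lies at 33% of the stretch of the path in which the bonds change. In terms of the bonds themselves, judged by how far the bond changes have come, the transition state is early.

What about the sweep of the bond changes? According to the calculation, along the path the bonds change in one stage. For each new bond we can also mark its midpoint on the board. On the carbon-carbon side, C5-C9 is half changed at 51% of the stretch of the path in which the bonds change. On the carbon-oxygen side, C3-O2 is half changed at 57% of that stretch.

Now the height. For the climb to the top of this path the calculation gives a barrier of 11.3 kcal/mol in electronic energy above the complex of the two partners at B3LYP-D3(BJ)/def2-SVP in the gas phase. Beside it we write the second value, taken on the same geometries, which is a barrier of 14.1 kcal/mol in electronic energy above the complex of the two partners at ωB97M-V/def2-TZVP//B3LYP-D3(BJ)/def2-SVP in the gas phase.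

What remains is the product end. There we look once again at the two closing bonds of the ring, and at where the energy has arrived. The calculation gives this point near the end of the stretch: 97% into the stretch of the path in which the bonds change, the electronic energy at B3LYP-D3(BJ)/def2-SVP in the gas phase stands at -31.2 kcal/mol above the complex of the two partners; C5-C9 is 1.58 Å long (bond order 0.93), C3-O2 is 1.60 Å long (0.86).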